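In `C[N:3]=[N+:2]=[N-:9].CCC[C:4]#[C:7]C>>CCC[c:4]1[n:3](C)[n:2][n:9][c:7]1C`, a methyl group sits on N3, the azide nitrogen next to N2. N9 stands at the free end of the chain and bears no group. Both alkyne carbons are substituted: C4 bears a propyl group and C7 a methyl group. N3 bonds to C4 and N9 bonds to C7, so two new bonds, N3-C4 and N9-C7, close a five-membered ring in the product as drawn. In that ring N3 and its methyl group stand next to C4 and its propyl group, and N9 stands next to C7 and its methyl group. The step drawn here, read from left to right, is a 1,3-dipolar cycloaddition of an azide to an alkyne. The drawing leaves open how the energy runs from one side to the other. The saddle point of this step has the reacting atoms in a ring of five atoms. That saddle point and the minima on both sides were optimised at B3LYP-D3(BJ)/def2-SVP in gas phase, and every other level here is a single point on those geometries. How high does the saddle point lie at the level of its own geometry? What is the energy of the whole step there? And what does each number become when the same structures are taken to other levels? Energies are given in electronic energy at B3LYP-D3(BJ)/def2-SVP in the gas phase and a barrier is counted from the separated molecules, unless something else is named. The calculation finds a 15.7 kcal/mol barrier in electronic energy above the separated molecules at B3LYP-D3(BJ)/def2-SVP in the gas phase. The whole step carries a reaction energy that comes to -73.6 kcal/mol in electronic energy between the separate, relaxed molecules of the two sides at B3LYP-D3(BJ)/def2-SVP in the gas phase. A first single point brings a 21.1 kcal/mol barrier in electronic energy above the separated molecules at B3LYP/6-31G(d)//B3LYP-D3(BJ)/def2-SVP in the gas phase, alongside a reaction energy that comes to -67.0 kcal/mol in electronic energy between the separate, relaxed molecules of the two sides at B3LYP/6-31G(d)//B3LYP-D3(BJ)/def2-SVP in the gas phase. In electronic energy in the gas phase, the change from B3LYP-D3(BJ)/def2-SVP to B3LYP/6-31G(d)//B3LYP-D3(BJ)/def2-SVP raises the barrier, counted from the separated molecules, by 5.4 kcal/mol. Another basis set on the same functional leads to a 22.0 kcal/mol barrier in electronic energy above the separated molecules at B3LYP/def2-SVP//B3LYP-D3(BJ)/def2-SVP in the gas phase, alongside a reaction energy that comes to -65.9 kcal/mol in electronic energy between the separate, relaxed molecules of the two sides at B3LYP/def2-SVP//B3LYP-D3(BJ)/def2-SVP in the gas phase. In electronic energy in the gas phase, the change from B3LYP-D3(BJ)/def2-SVP to B3LYP/def2-SVP//B3LYP-D3(BJ)/def2-SVP raises the barrier, counted from the separated molecules, by 6.3 kcal/mol. A second functional comes next, with the basis set of the first single point, and the same structures then give a 19.8 kcal/mol barrier in electronic energy above the separated molecules at M06-2X/6-31G(d)//B3LYP-D3(BJ)/def2-SVP in the gas phase, alongside a reaction energy that comes to -78.8 kcal/mol in electronic energy between the separate, relaxed molecules of the two sides at M06-2X/6-31G(d)//B3LYP-D3(BJ)/def2-SVP in the gas phase. In electronic energy in the gas phase, the change from B3LYP-D3(BJ)/def2-SVP to M06-2X/6-31G(d)//B3LYP-D3(BJ)/def2-SVP raises the barrier, counted from the separated molecules, by 4.1 kcal/mol. The last single point keeps that functional and takes a third basis set, which yields a 24.3 kcal/mol barrier in electronic energy above the separated molecules at M06-2X/def2-TZVP//B3LYP-D3(BJ)/def2-SVP in the gas phase, alongside a reaction energy that comes to -70.3 kcal/mol in electronic energy between the separate, relaxed molecules of the two sides at M06-2X/def2-TZVP//B3LYP-D3(BJ)/def2-SVP in the gas phase. In electronic energy in the gas phase, the change from B3LYP-D3(BJ)/def2-SVP to M06-2X/def2-TZVP//B3LYP-D3(BJ)/def2-SVP raises the barrier, counted from the separated molecules, by 8.6 kcal/mol.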